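`C[c:1]1[n:2][n:6](-c2cccc(C3OCCO3)c2)[c:4](=O)[o:9]1`

C1-O9 and N6-C4 are the bonds to watch in `C[c:1]1[n:2][n:6](-c2cccc(C3OCCO3)c2)[c:4](=O)[o:9]1>>C[C:1]#[N+:2][N-:6]c1cccc(C2OCCO2)c1.O=[C:4]=[O:9]`. The step drawn here, read from left to right, is a loss of carbon dioxide from a 1,3,4-oxadiazol-2(3H)-one to a nitrile imine.

The reactant is one neutral molecule with three rings. The five-membered heterocycle runs from C1 through N2, N6, C4 and O9 and back to C1. C1 carries a methyl group and is bonded to N2 and to the ring oxygen O9. N2 bears no substituent and links C1 to N6. N6 carries the aryl group and is bonded to the carbonyl carbon C4, which holds an exocyclic oxygen as well as O9. The aryl group is a benzene ring joined to N6 through one ring carbon. Meta to that carbon stands a dioxolane ring, a five-membered acetal with two oxygens, attached through the carbon between those oxygens. Nothing in the aryl group or the dioxolane changes between the two sides of the reaction.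

No two atoms that start apart end up bonded, and no new connection between atoms is made. Two ring bonds break, C1-O9 and N6-C4, and these two cuts divide the ring into two fragments. One fragment is C4 with O9 and the exocyclic oxygen: this is carbon dioxide, in which C4-O9 rises to a double bond. The other fragment is the nitrile imine. In it, C1 keeps its methyl group and C1-N2 is drawn as a triple bond. N2 bears a formal positive charge and stays joined to N6, which keeps the aryl group and bears a formal negative charge.

Both barriers count from the reactant at its lowest located minimum, at B3LYP-D3(BJ)/def2-SVP, with geometries and harmonic frequencies of that level, as an ideal gas at 298.15 K and 1 atm; in this class one molecule passes through the saddle point. The Gibbs free energy of activation is the electronic barrier plus the changes in zero-point energy and thermal enthalpy, plus the entropy term, which is minus the temperature times the change in entropy. A correction of -4.1 kcal/mol leads from 53.8 kcal/mol in electronic energy to 49.7 kcal/mol in free energy. The entropy term alone comes to -1.4 kcal/mol: a single molecule keeps its translation and nearly all its rotation on the way to the saddle point. 83 reactions counted for the class: a median correction of -5.0 kcal/mol, four in five between -5.7 kcal/mol and -4.2 kcal/mol; here it lies over that range. Taking 5.0 kcal/mol off the electronic barrier of each of these reactions gave the one in free energy to within 0.8 kcal/mol in at least four cases in five: the margin to keep. 53.8 kcal/mol less 5.0 kcal/mol leaves 48.8 kcal/mol; computed: 49.7 kcal/mol; the gap, 0.9 kcal/mol, lies outside the margin.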